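Step to keep in mind: `C1C[N+:5]([O-:4])=[CH:3]C1.COC(=O)CC[C:7]#[CH:8]>>COC(=O)CC[C:7]1=[CH:8][C@H:3]2CCC[N:5]2[O:4]1`. On the left partner, C3 carries one hydrogen and is double-bonded to N5, which bears O4. N5 has the formal plus charge and O4 the formal minus charge. That partner is a five-membered ring. On the other partner, C8 is the terminal alkyne carbon with its hydrogen, and C7 carries a chain of two methylene groups ending in the ester group. Two bonds form: C3-C8 and O4-C7. C3-N5 drops to a single bond, and C7-C8 drops from a triple to a double bond. The new ring holds C3, C8, C7, O4 and N5.

As drawn, from left to right, this step is a 1,3-dipolar cycloaddition of a nitrone to an alkyne.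

The forecaster reasoned that substituent effects would be mild. It reasoned that the ester group was too remote to conjugate with the triple bond or polarize it. The forecaster assumed that simple alkyl groups on the nitrone would keep the frontier orbital gap in the normal range. The barrier should then be that of an unactivated pairing, and it should exceed the alkene case because bending the alkyne should cost more. The forecaster judged the reaction to be strongly exothermic. It reasoned that the pi bonding given up would be replaced by two strong sigma bonds. It argued that the leftover carbon-carbon double bond would add to the energy released.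

How high is the climb? Unless something else is named, barriers are counted from the separated molecules and given in electronic energy, in the gas phase, at ωB97M-V/def2-TZVP//B3LYP-D3(BJ)/def2-SVP. The calculation puts the step at a 10.4 kcal/mol barrier above the separated molecules, in electronic energy at ωB97M-V/def2-TZVP//B3LYP-D3(BJ)/def2-SVP in the gas phase. The blind forecast of 15.0 kcal/mol for the barrier in electronic energy above the separated molecules at ωB97M-V/def2-TZVP//B3LYP-D3(BJ)/def2-SVP in the gas phase came out 4.6 kcal/mol too high.

Zero-point energy is the vibrational energy that a molecule keeps even at absolute zero. With that term in, the step has a 12.0 kcal/mol barrier above the separated molecules, in electronic energy with zero-point energy at ωB97M-V/def2-TZVP//B3LYP-D3(BJ)/def2-SVP in the gas phase. Enthalpy gives an 11.3 kcal/mol barrier above the separated molecules, in enthalpy at ωB97M-V/def2-TZVP//B3LYP-D3(BJ)/def2-SVP in the gas phase. Free energy comes next, with a 25.5 kcal/mol barrier above the separated molecules, in free energy (harmonic, 1 atm) at ωB97M-V/def2-TZVP//B3LYP-D3(BJ)/def2-SVP in the gas phase. The low-mode treatment gives a 26.0 kcal/mol barrier above the separated molecules, in free energy (low modes after Grimme, 1 atm) at ωB97M-V/def2-TZVP//B3LYP-D3(BJ)/def2-SVP in the gas phase. Switching the standard state brings a 23.6 kcal/mol barrier above the separated molecules, in free energy (harmonic, 1 M) at ωB97M-V/def2-TZVP//B3LYP-D3(BJ)/def2-SVP in the gas phase. Both changes at once bring a 24.1 kcal/mol barrier above the separated molecules, in free energy (low modes after Grimme, 1 M) at ωB97M-V/def2-TZVP//B3LYP-D3(BJ)/def2-SVP in the gas phase.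

Now the same geometries under other levels. The barrier in electronic energy above the separated molecules in the gas phase, always with the saddle point and the minima on both sides as optimised at B3LYP-D3(BJ)/def2-SVP, comes to 3.9 kcal/mol at B3LYP-D3(BJ)/def2-SVP, 12.8 kcal/mol at B3LYP/6-31G(d), 3.1 kcal/mol at PBE0-D3(BJ)/def2-SVP, 7.0 kcal/mol at ωB97X-D/def2-SVP and 10.4 kcal/mol at ωB97M-V/def2-TZVP. Set against the level of the geometries, in electronic energy in the gas phase, the change from B3LYP-D3(BJ)/def2-SVP to B3LYP/6-31G(d)//B3LYP-D3(BJ)/def2-SVP raises the barrier, counted from the separated molecules, by 8.9 kcal/mol. Next, in electronic energy in the gas phase, the change from B3LYP-D3(BJ)/def2-SVP to ωB97X-D/def2-SVP//B3LYP-D3(BJ)/def2-SVP raises the barrier, counted from the separated molecules, by 3.1 kcal/mol. Then, in electronic energy in the gas phase, the change from B3LYP-D3(BJ)/def2-SVP to PBE0-D3(BJ)/def2-SVP//B3LYP-D3(BJ)/def2-SVP moves the barrier, counted from the separated molecules, by 0.8 kcal/mol: the two values count as about the same.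

Where does the step lead? The step delivers a -45.1 kcal/mol reaction energy between the minima at the two ends of the path, in electronic energy at ωB97M-V/def2-TZVP//B3LYP-D3(BJ)/def2-SVP in the gas phase. The path shows a -42.2 kcal/mol reaction energy between the minima at the two ends of the path, in electronic energy at B3LYP-D3(BJ)/def2-SVP in the gas phase. The two sides give a -52.6 kcal/mol reaction energy between the separate, relaxed molecules of the two sides, in electronic energy at ωB97M-V/def2-TZVP//B3LYP-D3(BJ)/def2-SVP in the gas phase. The blind forecast of -42.0 kcal/mol for the reaction energy in electronic energy between the separate, relaxed molecules of the two sides at ωB97M-V/def2-TZVP//B3LYP-D3(BJ)/def2-SVP in the gas phase came out 10.6 kcal/mol too high.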